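`COC(=O)[C@@H]1[C@@H](Cl)[C@H:3]2[C:4](=O)[O:8][C@@H:2]1[CH:6]=[CH:7]2`

The reacting carbons C2 and C3 are the two bridgeheads of a bicyclic lactone. C3 carries the carbonyl carbon C4, C2 carries the ring oxygen O8, and C4 and O8 are bonded to each other in the bridge. C2 is also bonded to the alkene carbon C6, and C3 to the alkene carbon C7. The ring carbon next to C2 bears the ester group, and the ring carbon next to C3 bears the chlorine, so neither group stands on a reacting atom. The reaction as drawn is `COC(=O)[C@@H]1[C@@H](Cl)[C@H:3]2[C:4](=O)[O:8][C@@H:2]1[CH:6]=[CH:7]2>>O=[C:4]=[O:8].COC(=O)[C@@H]1[C@@H](Cl)[CH:3]=[CH:7][CH:6]=[CH:2]1`. C3-C4 and C2-O8 break. O8-C4 rises to a double bond, C3-C7 and C6-C2 rise to double bonds, and C7-C6 drops to a single bond. As drawn, from left to right, this step is a retro-Diels-Alder loss of carbon dioxide from the bicyclic adduct of a 2-pyrone and an alkene.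

The forecaster reasoned that six electrons move in a single pericyclic event, so that one transition state should lie between the ends of the path and no intermediate should form. It argued that carbon dioxide and the conjugated ring would be strongly stabilised as soon as both bonds are gone. The two breaking bonds were thought to be unequal. The forecaster reasoned that stretching C2-O8 would let the oxygen lone pairs build the second carbon-oxygen double bond of carbon dioxide. Cleaving C3-C4 was thought to leave a less comfortable carbanion-like or radical carbon. C2-O8 was therefore expected to run ahead of C3-C4. The forecaster judged that the energy released should keep the transition state from being late, and it pictured that transition state as central. The forecaster assumed that the ester group and the chlorine would alter the barrier only slightly.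

Here the level is B3LYP-D3(BJ)/def2-SVP in the gas phase, energies are told in electronic energy and a barrier is measured from the minimum at the reactant end of the path, save where something else is named. Bond orders are Wiberg bond orders in the IAO basis.

The bonds to watch along the path are C3-C4 and C2-O8. The point at 25% of the stretch of the path in which the bonds change has an electronic energy at B3LYP-D3(BJ)/def2-SVP in the gas phase of 23.8 kcal/mol above the minimum at the reactant end of the path, with 1.59 Å for C3-C4 (bond order 0.85), 1.91 Å for C2-O8 (0.63).

Where does the transition state lie? The transition state comes at 51% of the stretch of the path in which the bonds change. The blind forecast that the transition state would be central holds: the two breaking bonds have made 53% of their change in bond order at the transition state, on average: by that measure (under 40% early, over 60% late) it is central; where it lies on the way, in per cent of the stretch, is another measure.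

Do the two bonds change together or one after the other? The blind forecast that C2-O8 would change before C3-C4 along the path holds: along the path C2-O8 changes before C3-C4. In terms of the stretch, C2-O8 is half changed at 39% of the stretch of the path in which the bonds change, while C3-C4 is half changed at 58% of that stretch. As for the profile, the blind forecast that the path would run in one stage holds: the path has a single stage.

How high is the barrier? The calculation gives a barrier of 39.5 kcal/mol in electronic energy above the minimum at the reactant end of the path at ωB97M-V/def2-TZVP//B3LYP-D3(BJ)/def2-SVP in the gas phase, beside a barrier of 32.4 kcal/mol in electronic energy above the minimum at the reactant end of the path at B3LYP-D3(BJ)/def2-SVP in the gas phase. The blind forecast of 33.0 kcal/mol for the barrier in electronic energy above the minimum at the reactant end of the path at B3LYP-D3(BJ)/def2-SVP in the gas phase turned out 0.6 kcal/mol too high, which counts as a hit.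

Beyond the transition state, C3-C4 and C2-O8 are read once more. The point at 96% of the stretch of the path in which the bonds change has an electronic energy at B3LYP-D3(BJ)/def2-SVP in the gas phase of 11.6 kcal/mol above the minimum at the reactant end of the path, with 2.35 Å for C3-C4 (bond order 0.09), 2.44 Å for C2-O8 (0.03). From the point at 96% of that stretch the energy has 21.1 kcal/mol yet to fall to the minimum at the product end of the path. The step has a reaction energy that comes to -9.5 kcal/mol in electronic energy between the minima at the two ends of the path at B3LYP-D3(BJ)/def2-SVP in the gas phase.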